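Notes to self on what "the barrier" means for this cycloaddition. Start with the drawn structures. The diene is `C1[CH:2]=[CH:7][CH:9]=[CH:6]1`, a five-membered ring whose diene ends C2 and C6 both sit next to the ring methylene. The other partner is `CO/[CH:3]=[CH:4]/C=O`: C3 carries the methoxy group, C4 carries the aldehyde group, and the two carbons are joined by a double bond. In the product `CO[C@@H:3]1[C@@H:2]2C[C@@H:6]([CH:9]=[CH:7]2)[C@H:4]1C=O` C2-C3 forms and C6-C4 forms. C7-C9 rises to a double bond. C2-C7, C9-C6 and C3-C4 each drop to a single bond. The reacting atoms form a ring of six at the transition state, which is endo and has the aldehyde carbonyl group s-cis to the C3-C4 double bond.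

Before any numbers, the blind forecast. The forecaster reasoned that the methoxy group feeds electron density into the double bond and so weakens the pull of the aldehyde. The barrier should therefore be raised against the same aldehyde without the methoxy group. It reasoned that the diene is very reactive and needs little reorganisation, so the climb was expected to stay moderate. For the reaction energy the forecaster argued that two pi bonds become two sigma bonds, which should release a lot of energy. It thought that the lost conjugation between methoxy group and enal would take a bit of that back.

Convention for what comes next: barriers are counted from the separated molecules; unless something else is named they are given in electronic energy, in the gas phase, at ωB97M-V/def2-TZVP//B3LYP-D3(BJ)/def2-SVP. The saddle point then has a barrier in electronic energy above the separated molecules at ωB97M-V/def2-TZVP//B3LYP-D3(BJ)/def2-SVP in the gas phase that comes to 19.5 kcal/mol. On the height of the climb, the blind forecast of 15.0 kcal/mol for the barrier in electronic energy above the separated molecules at ωB97M-V/def2-TZVP//B3LYP-D3(BJ)/def2-SVP in the gas phase was 4.5 kcal/mol too low. The other side of the step shows a reaction energy in electronic energy between the separate, relaxed molecules of the two sides at ωB97M-V/def2-TZVP//B3LYP-D3(BJ)/def2-SVP in the gas phase that comes to -21.9 kcal/mol. The blind forecast of -30.0 kcal/mol for the reaction energy in electronic energy between the separate, relaxed molecules of the two sides at ωB97M-V/def2-TZVP//B3LYP-D3(BJ)/def2-SVP in the gas phase was 8.1 kcal/mol too low.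

Now the kinds of energy. With the vibrational ground state counted in, going from electronic energy to electronic energy with zero-point energy at B3LYP-D3(BJ)/def2-SVP in the gas phase raises the barrier, counted from the separated molecules, by 1.5 kcal/mol. Next, going from electronic energy to enthalpy at B3LYP-D3(BJ)/def2-SVP in the gas phase moves the barrier, counted from the separated molecules, by 0.8 kcal/mol, which counts as about the same. The free energy of activation is the free-energy difference between saddle point and starting molecules, with thermal and entropic terms included at a chosen temperature and standard state. For this step, going from electronic energy to free energy (harmonic, 1 atm) at B3LYP-D3(BJ)/def2-SVP in the gas phase raises the barrier, counted from the separated molecules, by 13.9 kcal/mol. Treating the low modes separately, going from electronic energy to free energy (low modes after Grimme, 1 atm) at B3LYP-D3(BJ)/def2-SVP in the gas phase raises the barrier, counted from the separated molecules, by 14.4 kcal/mol. Changing the standard state as well leaves a barrier in free energy (low modes after Grimme, 1 M) above the separated molecules at ωB97M-V/def2-TZVP//B3LYP-D3(BJ)/def2-SVP in the gas phase that comes to 32.0 kcal/mol.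

Last, the same geometries at other levels: the barrier in electronic energy above the separated molecules in the gas phase, always with the saddle point and the minima on both sides as optimised at B3LYP-D3(BJ)/def2-SVP, comes to 13.8 kcal/mol at B3LYP-D3(BJ)/def2-SVP, 22.9 kcal/mol at B3LYP/6-31G(d), 13.4 kcal/mol at B3LYP-D3(BJ)/6-31G(d), 18.6 kcal/mol at B3LYP-D3(BJ)/def2-TZVP and 19.5 kcal/mol at ωB97M-V/def2-TZVP. Against the geometry's own level, going from B3LYP-D3(BJ)/def2-SVP to B3LYP/6-31G(d)//B3LYP-D3(BJ)/def2-SVP, in electronic energy in the gas phase, raises the barrier, counted from the separated molecules, by 9.1 kcal/mol. With the correction kept, going from B3LYP-D3(BJ)/def2-SVP to B3LYP-D3(BJ)/6-31G(d)//B3LYP-D3(BJ)/def2-SVP, in electronic energy in the gas phase, moves the barrier, counted from the separated molecules, by 0.4 kcal/mol, which counts as about the same. For the triple-zeta set, going from B3LYP-D3(BJ)/def2-SVP to B3LYP-D3(BJ)/def2-TZVP//B3LYP-D3(BJ)/def2-SVP, in electronic energy in the gas phase, raises the barrier, counted from the separated molecules, by 4.8 kcal/mol.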